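A: Start with `N#CC/[C:5](=[CH:1]\COC[CH:7]=[CH2:8])[CH:2]=[CH2:4]>>N#CC[C:5]1=[CH:2][CH2:4][CH2:8][C@@H:7]2COC[C@H:1]21`. C5 carries a methylene bearing the cyano group, and it also carries the vinyl group made of C2 and C4. C5 is double-bonded to C1. C1 carries a methylene that leads through the ether oxygen and a second methylene to C7, and C7 is double-bonded to C8, a methylene end.

B: Which bonds have to change?

A: C1-C7 and C4-C8 form, two new bonds. C5-C2 rises to a double bond. C1-C5 drops to a single bond, C2-C4 drops to a single bond and C7-C8 drops to a single bond. The product has a six-membered carbocycle sharing a bond with a five-membered ring that holds the oxygen.

A: The step drawn here, read from left to right, is an intramolecular Diels-Alder reaction.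

B: Where was the saddle point located, and what shape does it have?

A: The saddle point and the minima on both sides were optimised at B3LYP-D3(BJ)/def2-SVP. The optimised saddle point is trans: the two rings meet at a reacting carbon-carbon bond, and the ring fusion there is trans.

B: How high does it lie, and what becomes of that number at other levels?

A: Take the geometry's own level to begin with. Here the level is B3LYP-D3(BJ)/def2-SVP in the gas phase, energies are told in electronic energy and a barrier is measured from the reactant at its lowest located minimum, save where something else is named. The calculation gives a barrier of 21.5 kcal/mol above the reactant at its lowest located minimum, in electronic energy at B3LYP-D3(BJ)/def2-SVP in the gas phase.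

B: And from reactant to product?

A: That step comes with a reaction energy of -35.2 kcal/mol between the reactant and the product, each at its lowest located minimum, in electronic energy at B3LYP-D3(BJ)/def2-SVP in the gas phase.

B: Keep those geometries and take a single point at another level. What is the barrier?

A: On those geometries the calculation yields a barrier of 22.4 kcal/mol above the reactant at its lowest located minimum, in electronic energy at B3LYP-D3(BJ)/def2-TZVP//B3LYP-D3(BJ)/def2-SVP in the gas phase.

B: And the product?

A: It stands at a reaction energy of -30.7 kcal/mol between the reactant and the product, each at its lowest located minimum, in electronic energy at B3LYP-D3(BJ)/def2-TZVP//B3LYP-D3(BJ)/def2-SVP in the gas phase.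

B: How does that barrier compare with the geometry's own level?

A: With B3LYP-D3(BJ)/def2-SVP as the reference, B3LYP-D3(BJ)/def2-TZVP//B3LYP-D3(BJ)/def2-SVP moves the barrier, counted from the reactant at its lowest located minimum, by no more than 0.9 kcal/mol, in electronic energy in the gas phase: the two values count as about the same.

B: Now a further level, again as a single point on those geometries. What comes out for the saddle point?

A: On the same geometries the calculation arrives at a barrier of 25.9 kcal/mol above the reactant at its lowest located minimum, in electronic energy at B3LYP/6-31G(d)//B3LYP-D3(BJ)/def2-SVP in the gas phase.

B: And the product there?

A: The step then carries a reaction energy of -33.1 kcal/mol between the reactant and the product, each at its lowest located minimum, in electronic energy at B3LYP/6-31G(d)//B3LYP-D3(BJ)/def2-SVP in the gas phase.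

B: What is the shift in the barrier?

A: With B3LYP-D3(BJ)/def2-SVP as the reference, B3LYP/6-31G(d)//B3LYP-D3(BJ)/def2-SVP gives a barrier, counted from the reactant at its lowest located minimum, that is 4.4 kcal/mol higher, in electronic energy in the gas phase. Outside that comparison, for steps of this kind the more reliable ωB97M-V/def2-TZVP puts the reaction energy about 10 kcal/mol lower than B3LYP-D3(BJ)/def2-TZVP does, which would make it about -41 kcal/mol for this step.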